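`COC(=O)CC[C:7](CCC(=O)OC)=[O+:8][O-:9]`

At the reactant end of the path, one carbon, C7, holds two identical arms. Each arm is two methylene groups capped by a methyl ester, so nothing in the drawing tells one arm from the other. C7 is double-bonded to O8. O8 carries a formal plus charge and is also bonded to O9, which carries a formal minus charge. On this side C7 has three neighbours, and O8 is the one oxygen among them.

The whole change, drawn with labels, is `COC(=O)CC[C:7](CCC(=O)OC)=[O+:8][O-:9]>>COC(=O)CC[C:7]1(CCC(=O)OC)[O:8][O:9]1`.

The step drawn here, read from left to right, is a closure of a carbonyl oxide to a dioxirane.

The molecule on the right holds a three-membered ring made of one carbon and two oxygens. Its atoms are C7, O8 and O9. Now C7 has four neighbours, two carbons and two oxygens, and both formal charges are gone. Reading across the arrow, C7-O9 forms, and C7-O8 drops to a single bond. The oxygen-oxygen bond is drawn on both sides, and the two ester arms are drawn alike on both sides. All the action in the drawing sits on those three atoms, and the arms just come along for the ride.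

A word on the bookkeeping: what follows is electronic energy at B3LYP-D3(BJ)/def2-SVP in the gas phase wherever nothing else is named, with each barrier counted from the minimum at the reactant end of the path. For the bonds, the bond orders are of Wiberg's kind, in the IAO basis.

Look at C7 and O9, the pair that ends up bonded. 3% into the stretch of the path in which the bonds change, the electronic energy at B3LYP-D3(BJ)/def2-SVP in the gas phase stands at 22.8 kcal/mol above the minimum at the reactant end of the path; C7-O9 is 2.04 Å long (bond order 0.33).

Where does the transition state lie? The transition state lies at 5% of the stretch of the path in which the bonds change.

How high is the climb to that point? The calculation finds a barrier in electronic energy above the minimum at the reactant end of the path at B3LYP-D3(BJ)/def2-SVP in the gas phase that comes to 22.7 kcal/mol. Beside it stands a barrier in electronic energy above the minimum at the reactant end of the path at ωB97M-V/def2-TZVP//B3LYP-D3(BJ)/def2-SVP in the gas phase that comes to 19.5 kcal/mol.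

How far has the bond change come at the transition state? Judged by how far the bond change has come at the transition state, 10% (under 40% early, over 60% late), the transition state is early; the per cent of the stretch says where it lies on the way, which is another measure.

The path runs in one stage.

Where along the stretch does C7-O9 reach the midpoint of its change? C7-O9 reaches half of its change at 41% of the stretch of the path in which the bonds change.

Turn once more to C7 and O9. 96% into the stretch of the path in which the bonds change, the electronic energy at B3LYP-D3(BJ)/def2-SVP in the gas phase stands at 7.4 kcal/mol below the minimum at the reactant end of the path; C7-O9 is 1.49 Å long (bond order 0.87).

At 96% of that stretch the path is not yet at its end: the energy there lies 10.4 kcal/mol above the minimum at the product end of the path.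

The whole step has a -17.8 kcal/mol reaction energy in electronic energy between the minima at the two ends of the path at B3LYP-D3(BJ)/def2-SVP in the gas phase.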